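`N#C[S@:4](=O)[O:5][CH2:2][C:8](Cl)=[CH2:3]`

Look at the left side of the drawing. Sulfur S4 carries a cyano group, a doubly bonded oxygen and O5, and O5 is bonded to the methylene carbon C2. C2 is joined to C8, C8 bears the chlorine, and a double bond ties C8 to the methylene end C3. The reaction as drawn is `N#C[S@:4](=O)[O:5][CH2:2][C:8](Cl)=[CH2:3]>>N#C[S:4](=O)([CH2:3][C:8](Cl)=[CH2:2])=[O:5]`. Reading across, C3-S4 forms and C2-O5 breaks. C8-C2 rises to a double bond, C3-C8 drops to a single bond, and O5-S4 rises to a double bond, which leaves sulfur with two doubly bonded oxygens on the right. At the transition state the reacting atoms form a ring of five atoms.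

As drawn, from left to right, this step is a [2,3] rearrangement of an allyl sulfinate to an allyl sulfone.

How high is the climb to that ring? And how much does the answer depend on which kind of energy a chemist quotes?

The setting, unless another is named: electronic energy, ωB97M-V/def2-TZVP//B3LYP-D3(BJ)/def2-SVP, the gas phase, with a barrier measured from the reactant at its lowest located minimum. The calculation gives this step a barrier of 40.9 kcal/mol at ωB97M-V/def2-TZVP//B3LYP-D3(BJ)/def2-SVP in the gas phase, in electronic energy, above the reactant at its lowest located minimum. Zero-point energy comes next, with a barrier of 39.5 kcal/mol at ωB97M-V/def2-TZVP//B3LYP-D3(BJ)/def2-SVP in the gas phase, in electronic energy with zero-point energy, above the reactant at its lowest located minimum. Enthalpy is the next kind, and here the step has a barrier of 39.2 kcal/mol at ωB97M-V/def2-TZVP//B3LYP-D3(BJ)/def2-SVP in the gas phase, in enthalpy, above the reactant at its lowest located minimum. Free energy stands at a barrier of 39.8 kcal/mol at ωB97M-V/def2-TZVP//B3LYP-D3(BJ)/def2-SVP in the gas phase, in free energy (harmonic, 1 atm), above the reactant at its lowest located minimum. The low modes get their own treatment in the next number, a barrier of 39.7 kcal/mol at ωB97M-V/def2-TZVP//B3LYP-D3(BJ)/def2-SVP in the gas phase, in free energy (low modes after Grimme, 1 atm), above the reactant at its lowest located minimum.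

A standard state says at what pressure or concentration each species is counted when a free energy is quoted, with a fixed concentration used for dissolved molecules. The concentration scale comes with a barrier of 39.8 kcal/mol at ωB97M-V/def2-TZVP//B3LYP-D3(BJ)/def2-SVP in the gas phase, in free energy (harmonic, 1 M), above the reactant at its lowest located minimum. The low-mode treatment on that concentration scale carries a barrier of 39.7 kcal/mol at ωB97M-V/def2-TZVP//B3LYP-D3(BJ)/def2-SVP in the gas phase, in free energy (low modes after Grimme, 1 M), above the reactant at its lowest located minimum.

Where does the step lead? The step has a -7.3 kcal/mol reaction energy at ωB97M-V/def2-TZVP//B3LYP-D3(BJ)/def2-SVP in the gas phase, in electronic energy, between the minima at the two ends of the path. The step has a 5.8 kcal/mol reaction energy at B3LYP-D3(BJ)/def2-SVP in the gas phase, in electronic energy, between the minima at the two ends of the path.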